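Question: in the step `CC[C:3]#[N+:1][N-:4]C.C[C:2]#[CH:6]>>CC[c:3]1[n:1][n:4](C)[cH:6][c:2]1C`, which bonds change between which atoms, and how far does the barrier shift between two kinds of calculation on one set of geometries?

The left-hand molecule carries an ethyl group on C3 and a methyl group on N4. N1 carries no group at all: its neighbours are C3 and N4. C3 is joined to N1 by a triple bond, and N1 to N4 by a single bond. N1 bears the formal positive charge and N4 the formal negative charge. The right-hand molecule is propyne: C2 bears a methyl group, C6 bears a hydrogen, and C2-C6 is the triple bond.

As drawn, from left to right, this step is a 1,3-dipolar cycloaddition of a nitrile imine to an alkyne.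

The chain of C3, N1 and N4 has C3 and N4 as its ends, and the alkyne has C2 and C6 as its ends. Two bonds form, C3-C2 and N4-C6, and each joins an end of one molecule to an end of the other. As drawn, the ethyl-bearing C3 meets the methyl-bearing C2, and the methyl-bearing N4 meets the hydrogen-bearing C6. No atom leaves, and no bond within the ethyl or methyl groups changes. In the calculation, C3, N1, N4, C6 and C2 form a ring of five atoms at the saddle point.

The product is a pyrazole, a five-membered ring with no formal charges, in which C3-N1 and C2-C6 stand as ring bonds, no longer triple, and the alkyl groups and the hydrogen stay on their atoms.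

Barriers from the separated molecules, in electronic energy, in the gas phase, on geometries optimised at B3LYP-D3(BJ)/def2-SVP. The barrier of this step: 6.2 kcal/mol at B3LYP-D3(BJ)/def2-SVP; 9.4 kcal/mol at ωB97M-V/def2-TZVP; the move, +3.2 kcal/mol. The class's own record, 103 steps computed alike: a median move of +3.5 kcal/mol, eight of ten from +2.6 kcal/mol to +4.8 kcal/mol: this step lies inside that span. Add the class's median to a barrier at B3LYP-D3(BJ)/def2-SVP: in eight of ten or more of these steps the sum lay within 1.3 kcal/mol of the barrier at ωB97M-V/def2-TZVP; on a next step of the class allow for as much. On this step itself 6.2 kcal/mol with the median added gives 9.7 kcal/mol, 0.3 kcal/mol from the 9.4 kcal/mol at ωB97M-V/def2-TZVP: within that allowance; taken as it is, the barrier at B3LYP-D3(BJ)/def2-SVP misses that at ωB97M-V/def2-TZVP by 3.2 kcal/mol; this step is one of the 103 steps counted.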